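Exam question: for the step `N1(C(c2c(C1=O)cccc2C)=O)c1c[c:3]([Cl:4])ncc1.c1c[c:8]([O-:2])ccc1F>>c12C(N(C(c2c(C)ccc1)=O)c1ccn[c:3]([O:2][c:8]2ccc(cc2)F)c1)=O.[Cl-:4]`, state which bonds change, describe the transition state, and give the barrier and the reaction energy.

C3 is a carbon of a six-membered aromatic ring; it bears Cl4 and is bonded directly to the ring nitrogen. Its other ring neighbour is a carbon with one hydrogen, and the ring atom beyond that carries an imide nitrogen. This nitrogen stands between two carbonyl groups in a five-membered ring, which is fused to a benzene ring that carries a methyl group. In the second reactant, O2 bears the formal negative charge and is bonded to C8 of a benzene ring, with fluorine para to C8.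

The step is an attack by an anion at a halogen-bearing aromatic carbon.

C3-O2 forms and C3-Cl4 breaks, and Cl4 is released as chloride. How long are these two bonds at the saddle point? The saddle point shows 1.82 Å for C3-O2 and 1.80 Å for C3-Cl4 at the saddle. Beside these stand C3-Cl4 at 1.75 Å at the path's start and C3-O2 at 1.37 Å at the product end.

What are the bond orders there? Here, Wiberg bond orders and charges come from GFN2-xTB. The computation yields a bond order of 0.44 for C3-O2 at the transition state and a bond order of 0.89 for C3-Cl4.

Which partner gives electrons? In the computed structure, the 4-fluorophenoxide has given up charge at the saddle point, and the substrate has taken up charge at the transition state.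

What remains is the energy of the step.

The geometries and energies were produced by a neural network potential named OrbMol v2.

For these numbers, energies are gas-phase electronic energy, counted from the partners' complex, unless noted.

What is the barrier? The calculation shows a 27.3 kcal/mol barrier. The path was followed from a single starting conformer.

Where does the step finish? The two sides differ by a reaction energy of -18.1 kcal/mol, between the path's two minima, with the products together as one complex. The potential stands in for ωB97M-V/def2-TZVPD. To agree with DFT on like steps, the energy of the saddle point was lowered by three tenths of a kcal/mol.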